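`COC[S-:8].N#CCC[S:5][S:2]CCC#N`

The bonds to watch are S8-S5 and S5-S2 in `COC[S-:8].N#CCC[S:5][S:2]CCC#N>>COC[S:8][S:5]CCC#N.N#CCC[S-:2]`. S8-S5 forms and S5-S2 breaks. S8 is the anionic sulfur, and it hangs on a methylene group that also carries a methoxy group. S5 and S2 are joined to each other, and each of them bears a chain of two methylene groups ending in a cyano group. The two halves of that molecule are the same as drawn, so only the labels tell S5 from S2. Each side of the arrow carries one negative charge, which sits on S8 on the left and on S2 on the right. As drawn, from left to right, this step is a thiol-disulfide exchange, in which a thiolate attacks one sulfur of a disulfide and the other sulfur leaves as a thiolate. This calculation treats one thiolate anion and one disulfide in a continuum model of the solvent, with no explicit solvent molecule and with no thiol or added base.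

When somebody hands me "the barrier" of a step like this, I want to know what stands behind the word. One saddle point can be quoted as several numbers, all correct. How high is it? Which kind of energy is being quoted? From which starting point is it counted, the two molecules apart or the complex they form? And where does the step end up?

Unless the sentence names something else, read every energy as electronic energy at ωB97M-V/def2-TZVP on geometries from B3LYP-D3(BJ)/ma-def2-SVP (with p functions on hydrogen) in a conductor-like polarizable continuum model of water and every barrier as measured from the separated molecules; the geometries were optimised in that medium too. The bare electronic figure comes first: the step has a barrier of 6.1 kcal/mol at ωB97M-V/def2-TZVP//B3LYP-D3(BJ)/ma-def2-SVP (with p functions on hydrogen) in a conductor-like polarizable continuum model of water, in electronic energy, above the separated molecules. Now the corrections, one at a time. With zero-point energy in the count, the step has a barrier of 6.2 kcal/mol at ωB97M-V/def2-TZVP//B3LYP-D3(BJ)/ma-def2-SVP (with p functions on hydrogen) in a conductor-like polarizable continuum model of water, in electronic energy with zero-point energy, above the separated molecules. With enthalpy, the figure is a barrier of 6.6 kcal/mol at ωB97M-V/def2-TZVP//B3LYP-D3(BJ)/ma-def2-SVP (with p functions on hydrogen) in a conductor-like polarizable continuum model of water, in enthalpy, above the separated molecules. Free energy is the next stop. Here the step has a barrier of 16.8 kcal/mol at ωB97M-V/def2-TZVP//B3LYP-D3(BJ)/ma-def2-SVP (with p functions on hydrogen) in a conductor-like polarizable continuum model of water, in free energy (harmonic, 1 atm), above the separated molecules.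

The treatment of low modes after Grimme places the entropy of each vibration between that of a harmonic oscillator and that of a free rotor, the softer the vibration the closer to the rotor, and it leaves zero-point energy and enthalpy harmonic. With that treatment in place, the step has a barrier of 18.3 kcal/mol at ωB97M-V/def2-TZVP//B3LYP-D3(BJ)/ma-def2-SVP (with p functions on hydrogen) in a conductor-like polarizable continuum model of water, in free energy (low modes after Grimme, 1 atm), above the separated molecules. The last item is the standard state, which moves from a pressure to a concentration. The harmonic route now gives a barrier of 14.9 kcal/mol at ωB97M-V/def2-TZVP//B3LYP-D3(BJ)/ma-def2-SVP (with p functions on hydrogen) in a conductor-like polarizable continuum model of water, in free energy (harmonic, 1 M), above the separated molecules. The route with low modes after Grimme gives a barrier of 16.4 kcal/mol at ωB97M-V/def2-TZVP//B3LYP-D3(BJ)/ma-def2-SVP (with p functions on hydrogen) in a conductor-like polarizable continuum model of water, in free energy (low modes after Grimme, 1 M), above the separated molecules.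

All of these figures start from the two molecules apart. The other starting point is the complex that the two partners form. Counted from there, the step has a barrier of 9.7 kcal/mol at ωB97M-V/def2-TZVP//B3LYP-D3(BJ)/ma-def2-SVP (with p functions on hydrogen) in a conductor-like polarizable continuum model of water, in electronic energy, above the complex of the two partners. Free energy from that start gives a barrier of 10.9 kcal/mol at ωB97M-V/def2-TZVP//B3LYP-D3(BJ)/ma-def2-SVP (with p functions on hydrogen) in a conductor-like polarizable continuum model of water, in free energy (harmonic, 1 M), above the complex of the two partners. How far apart do the two starting points lie? Counted from the complex of the two partners the barrier in electronic energy at B3LYP-D3(BJ)/ma-def2-SVP (with p functions on hydrogen) in a conductor-like polarizable continuum model of water is 3.7 kcal/mol higher than counted from the separated molecules. One caution: in a basis of this size each partner borrows the other's basis functions once the two are close, which lowers the complex and the transition state by a few kcal/mol against the separated molecules (basis-set superposition).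

That leaves the far end of the path, with S8-S5 made and S5-S2 gone. The step shows a -0.6 kcal/mol reaction energy at B3LYP-D3(BJ)/ma-def2-SVP (with p functions on hydrogen) in a conductor-like polarizable continuum model of water, in electronic energy, between the minima at the two ends of the path. It also shows a -0.6 kcal/mol reaction energy at ωB97M-V/def2-TZVP//B3LYP-D3(BJ)/ma-def2-SVP (with p functions on hydrogen) in a conductor-like polarizable continuum model of water, in electronic energy, between the minima at the two ends of the path.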